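`[Cl:6][C:8][Cl:4].CC(C)CC(C)(C)[C:7]#[CH:5]>>CC(C)CC(C)(C)[C:7]1=[CH:5][C:8]1([Cl:6])[Cl:4]`

`[Cl:6][C:8][Cl:4].CC(C)(C(F)(F)F)[C:7]#[CH:5]>>CC(C)(C(F)(F)F)[C:7]1=[CH:5][C:8]1([Cl:6])[Cl:4]`

The pair shown is made of two reactions of a single class: each time, from left to right as drawn, an addition of a singlet carbene to an alkyne (a cyclopropene forms).

The single change between the two structures is one group: the isobutyl member carries an isobutyl group where the trifluoromethyl member carries a trifluoromethyl group. On the left-hand side of each reaction stand two molecules. One is dichlorocarbene, whose carbon C8 holds Cl6 and Cl4. The other is a terminal alkyne with its triple bond between C5 and C7: C5 is the end carbon and holds a hydrogen, and C7 is joined to a quaternary carbon that bears two methyl groups and the varied group. On the right-hand side stands one molecule, a cyclopropene. It has two new bonds, C8-C5 and C8-C7, and these close a ring of three carbons: C5, C7 and C8. One bond is gone from the drawing: C5-C7 is triple on the left-hand side and double on the right-hand side. These changes are the same in both members. The varied group stands on none of the three ring atoms, and the quaternary carbon lies between it and C7 on both sides. The isobutyl group is joined to that carbon through its methylene end, the trifluoromethyl group through the carbon that holds the three fluorines.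

Structures are not part of the comparison: reactants and products are the gas-phase ones in both media; only the medium changes; the reaction energies stay electronic and at B3LYP-D3(BJ)/def2-SVP; right-hand side less left-hand side, taken between the separate, relaxed molecules of the two sides: that is either member's reaction energy; a difference of 1.0 kcal/mol or less is too close to call; above that, the lower reaction energy is the more negative or less positive one.

The isobutyl member has a reaction energy of -75.8 kcal/mol in the gas phase, the trifluoromethyl member one of -74.4 kcal/mol; the isobutyl member's reaction energy is the lower of the two, by 1.4 kcal/mol.

For the reaction energy in a conductor-like polarizable continuum model of acetonitrile the calculation returns -75.2 kcal/mol for the isobutyl member and -73.3 kcal/mol for the trifluoromethyl member; the difference comes to 1.9 kcal/mol, and the lower value belongs to the isobutyl member.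

The trifluoromethyl member's reaction energy less the isobutyl member's equals the energy of an exchange on paper, in which the trifluoromethyl member's reaction runs forwards and the isobutyl member's backwards.

The isobutyl member's reaction energy shifts by +0.6 kcal/mol between the gas phase and the conductor-like model of acetonitrile; the trifluoromethyl member's shifts by +1.1 kcal/mol; the difference was +1.4 kcal/mol and becomes +1.9 kcal/mol: a change of 0.5 kcal/mol.

Within the class (249 counted pairs from 147 reactions), by size, reaction energies shift by 0.4 kcal/mol in the median and differences change by 0.3 kcal/mol; eight in ten differences change by no more than 0.8 kcal/mol; 101 pairs can be ranked in the gas phase, and in the conductor-like model of acetonitrile the ranking is unchanged in 77, reversed in none and lost, as too close, in 24; this pair was itself counted for the class.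

If a further pair from the class is to be judged, take the difference in the conductor-like model of acetonitrile to be its value in the gas phase: within 0.8 kcal/mol of that value eight times out of ten; the lower member stays the lower in 77 of 101 pairs that can be ranked; for a single reaction energy the median shift is 0.4 kcal/mol: above a difference's 0.3 kcal/mol, yet under twice that; whether the continuum model is right in itself, these counts do not say.

This pair's own difference changes by 0.5 kcal/mol between the two settings, within the rule's 0.8 kcal/mol; and the isobutyl member keeps the lower reaction energy from the gas phase to the conductor-like model of acetonitrile.

How often such an estimate holds was counted on some computed cases of the class; for further cases it may hold less often.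

The gas-phase reaction energies are better taken from ωB97M-V/def2-TZVP, which on the same geometries gives -69.0 kcal/mol for the isobutyl member and -68.4 kcal/mol for the trifluoromethyl member.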